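The trifluoromethyl member is `C[N+:8](=[CH2:3])[N-:1]C(=O)C(F)(F)F.c1cc(C[C:9]#[CH:6])co1>>C[N:8]1[CH2:3][C:9](Cc2ccoc2)=[CH:6][N:1]1C(=O)C(F)(F)F` and the methoxy member is `COC(=O)[N-:1][N+:8](C)=[CH2:3].c1cc(C[C:9]#[CH:6])co1>>COC(=O)[N:1]1[N:8](C)[CH2:3][C:9](Cc2ccoc2)=[CH:6]1`.

Read from left to right, both reactions drawn here are of one class: each is a 1,3-dipolar cycloaddition of an azomethine imine to an alkyne.

Same in both: the alkyne and the atoms of the azomethine imine that react. The alkyne is a terminal one. C6 carries the hydrogen, and C9 carries a methylene that links it to a furan ring, at a ring carbon one atom removed from the ring oxygen. None of the furan's atoms is a reacting atom. In the azomethine imine, N8 has the formal plus charge, a methyl group and a double bond to the methylene carbon C3. N1, bonded to N8, has the formal minus charge and an acyl carbonyl.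

Two bonds form: C3-C9 and N1-C6. C3-N8 drops to a single bond, and C9-C6, drawn triple in the alkyne, is a double bond in the product. No bond breaks outright.

The one change: the carbonyl carbon on N1 carries a trifluoromethyl group in the trifluoromethyl member and a methoxy group in the methoxy member. That group sits on no reacting atom. The carbonyl carbon stands between it and N1, which puts the group two bonds from N1.

Each product is neutral as drawn, with a five-membered ring holding two bonded nitrogens and one carbon-carbon double bond. The acyl group stays on N1, the methyl on N8, and the furan-bearing methylene on C9.

No lower barrier is named where the two lie within 1.0 kcal/mol; the two barriers have the same kind of zero: the separated molecules; the energies at both levels rest on the geometries optimised at B3LYP-D3(BJ)/def2-SVP; the numbers compared are electronic energies in the gas phase.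

At M06-2X/def2-TZVP the calculation gives 12.3 kcal/mol for the trifluoromethyl member and 7.3 kcal/mol for the methoxy member; the methoxy member's is the lower by 5.0 kcal/mol.

At ωB97M-V/def2-TZVP one finds a barrier of 11.3 kcal/mol for the trifluoromethyl member and of 6.0 kcal/mol for the methoxy member, a gap of 5.3 kcal/mol with the methoxy member as the lower.

Going from M06-2X/def2-TZVP to ωB97M-V/def2-TZVP, the barrier of the trifluoromethyl member moves by -1.0 kcal/mol, that of the methoxy member by -1.3 kcal/mol; the gap, the methoxy member's barrier less the trifluoromethyl member's, goes from -5.0 kcal/mol to -5.3 kcal/mol: a move of 0.3 kcal/mol.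

With 259 pairs of 252 reactions of this class counted, a barrier's move has a median size of 1.0 kcal/mol, a gap's move one of 0.2 kcal/mol, and eight of ten gaps move by no more than 0.4 kcal/mol; where the gap is called at M06-2X/def2-TZVP, in 197 pairs, the order holds at ωB97M-V/def2-TZVP in 196, turns in none and is too close to call in 1; this pair is one of those counted.

Turning to a further pair of the class, the gap at ωB97M-V/def2-TZVP is usually found within 0.4 kcal/mol of the gap at M06-2X/def2-TZVP; against a gap's 0.2 kcal/mol, a barrier's own median move is 1.0 kcal/mol: twice as much or more; these numbers are on the change of level alone, not on how true either level is.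

With 0.3 kcal/mol, the move of this pair's gap lies within the allowance of 0.4 kcal/mol; the methoxy member has the lower barrier at M06-2X/def2-TZVP and at ωB97M-V/def2-TZVP alike: the order holds.

How often such an estimate holds was counted on some computed cases of the class; for further cases it may hold less often.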